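A: As drawn, `C/[N:3]=[CH:9]/[C:5]([N+](=O)[O-])=[CH:2]\[O:8][C:1](C)=O` has an acetyl group on O8 and a methyl group on the imine nitrogen N3. C5 carries the nitro group. In the other member, `CC(C)(C)[C:5](/[CH:9]=[N:3]/C)=[CH:2]/[O:8][C:1](C)=O`, C5 carries a tert-butyl group and nothing else differs.

B: What has to happen to these atoms?

A: The reaction as drawn is `C/[N:3]=[CH:9]/[C:5]([N+](=O)[O-])=[CH:2]\[O:8][C:1](C)=O>>C[N:3](/[CH:9]=[C:5](/[N+](=O)[O-])[CH:2]=[O:8])[C:1](C)=O`. N3-C1 forms and O8-C1 breaks, and the acetyl group passes from O8 to N3.

B: Where does the varied group stand relative to those two bonds?

A: On neither of them. C5 is an atom of neither bond. It is joined to C9 and C2; C9 is joined to N3 and C2 to O8.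

B: Then what would one expect from the structures alone?

A: The forecaster reasoned that charge would separate across the bridge from N3 to O8 in the transition state. It expected negative charge on O8 to spread through C2 onto C5. It argued that the nitro group should take up that charge strongly. The tert-butyl group would offer no such help. The forecaster thought the pull of the nitro group on N3 would count for less. The forecaster expected the nitro member to have the lower barrier and guessed a figure for the gap. Unless something else is named, an energy here is an electronic energy at ωB97M-V/def2-TZVP on geometries from B3LYP-D3(BJ)/def2-SVP in the gas phase, and a barrier is counted from the reactant at its lowest located minimum. On the order of the two members, the blind forecast that the nitro member would have the lower barrier holds: the barrier in electronic energy above the reactant at its lowest located minimum at ωB97M-V/def2-TZVP//B3LYP-D3(BJ)/def2-SVP in the gas phase for the tert-butyl member, 15.1 kcal/mol, is higher than that for the nitro member, 7.9 kcal/mol. The blind forecast of 3.0 kcal/mol for the gap by which the nitro member would lie below the other, both barriers taken in electronic energy above the reactant at its lowest located minimum at ωB97M-V/def2-TZVP//B3LYP-D3(BJ)/def2-SVP in the gas phase, came out 4.2 kcal/mol too small.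

B: And the difference itself, going from one member to the other?

A: The barrier in electronic energy above the reactant at its lowest located minimum at ωB97M-V/def2-TZVP//B3LYP-D3(BJ)/def2-SVP in the gas phase of the tert-butyl member lies 7.2 kcal/mol above that of the nitro member.

B: Now the transition states, one bond at a time. What of O8-C1, the bond that breaks?

A: In what comes now, by bond order is meant the Wiberg bond order in the IAO basis, at B3LYP-D3(BJ)/def2-SVP. The share of its change in bond order that O8-C1 has made at the transition state of the tert-butyl member, 30%, is smaller than that at the transition state of the nitro member, 37%. Turning to distance, O8-C1 at the transition state of the tert-butyl member, 1.54 Å, is shorter than that bond at the transition state of the nitro member, 1.63 Å.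

B: And N3-C1, the bond that forms?

A: The share of its change in bond order that N3-C1 has made at the transition state of the nitro member, 42%, and that at the transition state of the tert-butyl member, 42%, are about the same. Between the two atoms, N3-C1 at the transition state of the nitro member, 1.92 Å, is longer than that bond at the transition state of the tert-butyl member, 1.83 Å.

B: Where do the two transition states stand on their paths?

A: The transition state is early in both members.

B: And where does the step end?

A: The reaction energy in electronic energy between the separate, relaxed molecules of the two sides at ωB97M-V/def2-TZVP//B3LYP-D3(BJ)/def2-SVP in the gas phase for the tert-butyl member, -5.0 kcal/mol, is higher than that for the nitro member, -11.0 kcal/mol.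

B: Is there a further barrier to set beside these?

A: The barrier in electronic energy above the reactant at its lowest located minimum at B3LYP-D3(BJ)/def2-SVP in the gas phase for the tert-butyl member, 14.0 kcal/mol, is higher than that for the nitro member, 5.0 kcal/mol.

B: Does the N3-C1 distance at the transition state go along with the barrier here?

A: In this pair the lower barrier in electronic energy above the reactant at its lowest located minimum at ωB97M-V/def2-TZVP//B3LYP-D3(BJ)/def2-SVP in the gas phase goes with the longer N3-C1 distance at the transition state.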